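A sceptic starts from what is drawn and from nothing else, and here are the drawings: the first reaction is `CC(O)(O)[N:2]=[C:7]=O.C=[CH:5]C>>C=[C:5](C)[C:7](=O)[NH:2]C(C)(O)O`, and the second reaction is `[C-:11]#[O+:4].[H]/N=[C:9](/C(C)C)[O:1]N>>[H]/N=[C:9](/C(C)C)[C:11](=[O:4])[O:1]N`. Every claim below on these structures can be checked against the labels, and each one gets that check.

On the left of the first reaction stands a carbon bearing a methyl group and two hydroxyl groups. That carbon also carries N2, N2 is doubly bonded to C7, and C7 bears a doubly bonded oxygen: an isocyanate group. Beside it stands propene, whose central carbon is C5. C5 carries a methyl group, a double bond to a methylene end, and the hydrogen H5.

What actually changes? Read the right-hand side atom by atom. C7-C5 forms, a new carbon-carbon bond. C5-H5 breaks, and H5 reappears on nitrogen: N2-H5 forms. N2-C7 drops to a single bond. The count stands at two bonds formed and one broken, with one further bond losing order. C5 keeps its methylene end and its methyl group, with C7 now in the place of H5. C7 keeps its doubly bonded oxygen and sits between C5 and N2. N2 stays on the carbon with the methyl group and the two hydroxyl groups, and those hydroxyl groups appear in no listed change. What stands at the end that was absent at the start is an amide group, with the carbon-carbon double bond of propene still in place. At the transition state the reacting atoms form a ring of four atoms.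

Each barrier is counted from the separated molecules; all stand at ωB97M-V/def2-TZVP on geometries from B3LYP-D3(BJ)/def2-SVP in the gas phase. Temperature 298.15 K; zero-point and thermal terms from a frequency calculation at B3LYP-D3(BJ)/def2-SVP. The barrier of the first reaction, kind by kind, in kcal/mol: 58.3 (electronic energy), 57.0 (with zero-point energy), 56.3 (enthalpy), 69.5 (free energy, harmonic, 1 atm), 68.0 (free energy, low modes after Grimme, 1 M).

Turn now to the second drawing and run the same check. Carbon monoxide goes in, drawn with a triple bond between C11 and O4, a negative formal charge on C11 and a positive one on O4. Next to it stands a molecule built around C9. C9 carries a doubly bonded nitrogen with a hydrogen on it, an isopropyl group, and O1, and O1 in turn bears an amino nitrogen.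

Reading across to the right-hand side, C11-C9 forms, C11-O1 forms, C9-O1 breaks, and C11-O4 drops to a double bond. Again the count is two bonds formed and one broken, with one further bond losing order. O1 has left C9 and now sits on C11, and C11 stands between C9 and O1 with O4 doubly bonded to it. The formal charges of the left-hand side are gone from the drawing. What is new is a carbonyl group placed between the carbon that bears the isopropyl group and the oxygen that bears the amino nitrogen. The doubly bonded nitrogen, the isopropyl group and the amino nitrogen all come through as they went in. At the transition state three of the four named atoms form a ring, and a bond that changes lies outside it.

For the second reaction, in kcal/mol: 63.1 in electronic energy, 62.7 with zero-point energy, 62.0 as an enthalpy, 73.3 as a free energy (harmonic, 1 atm), 71.3 as a free energy (low modes after Grimme, 1 M). Moving the standard state from 1 atm to 1 M lowers both free-energy barriers by 1.9 kcal/mol at 298.15 K (RT ln 24.46): in each reaction two molecules become one saddle point. What is left of the last step once the standard state is set aside, about +0.3 in the first reaction and about -0.1 kcal/mol in the second, is the low modes' treatment after Grimme.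

Back to the drawings, with the two right-hand sides next to each other. Each reaction builds a new carbon-carbon bond to a carbon that ends as a carbonyl carbon. On the propene side that bond is C7-C5. On the carbon monoxide side it is C11-C9. The drawings part over the atom that travels. In the propene drawing H5 goes from C5 to N2. In the carbon monoxide drawing O1 goes from C9 to C11. The bystanders differ as well: hydroxyl and methyl groups in one drawing, an isopropyl group and an amino nitrogen in the other. A careful reader keeps all of these in view.

Count the named hydrogens in the two drawings: one or more of the bonds that form or break in the first reaction end at a hydrogen atom, in the second reaction none does; both start from two molecules and end as one; the two are paired because their electronic barriers lie within 5.0 kcal/mol, their heavy atoms within three, they share no molecule and are not of one class. In electronic energy the second reaction's barrier is the higher by 4.8 kcal/mol, in free energy (low modes after Grimme, 1 M) by 3.3 kcal/mol: the gap has shrunk by 1.5 kcal/mol. Zero-point energy changes the first reaction's barrier less the second's by -0.9, the step to enthalpy by 0.0, the step to free energy by +1.9 and the last step by +0.5 kcal/mol; a plus raises the first reaction's barrier against the second's. Of the four steps the step to free energy moves the gap most; in 42 of every 100 pairs of this kind (a hydrogen at the changing bonds in one reaction alone; both from two molecules to one) chosen as this one is, computed alike, in which one step leads at all, the same step leads; what the step to free energy gives, zero-point energy takes back in part. From enthalpy to free energy (harmonic, 1 atm) the first reaction's barrier shifts by +13.2 and the second reaction's by +11.3 kcal/mol; 1.9 kcal/mol lies between the two steps, and the higher one is the first reaction's. The first reaction: translation +10.7, rotation +5.9, vibrations -3.4 kcal/mol: together the step of +13.2 kcal/mol from enthalpy to free energy (harmonic, 1 atm). The second reaction: translation +10.5, rotation +3.0, vibrations -2.2 kcal/mol: together the step of +11.3 kcal/mol from enthalpy to free energy (harmonic, 1 atm). From the motion of whole molecules (translation and rotation) come 3.1 kcal/mol between the two steps, and 1.2 kcal/mol of that is taken back by the vibrations; in 82 of 100 pairs of this kind in which this step leads the larger of the two differences comes from the motion of whole molecules. The zero-point step is the lower where a hydrogen is among the atoms whose bonds form or break, as in 67 of 100 pairs of this kind; here every pair of the kind is counted, whichever step leads, and only the two zero-point steps are compared.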